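You are at the board, and the forecaster's first thought on seeing `CN(C)[C@H]1C[C@@H:9]2[CH:3]=[CH:8][C@H:1]1[C:2](=O)[O:7]2>>O=[C:2]=[O:7].CN(C)[C@H]1C[CH:9]=[CH:3][CH:8]=[CH:1]1` was of two bonds that would break in one event. As drawn, from left to right, this step is a retro-Diels-Alder loss of carbon dioxide from the bicyclic adduct of a 2-pyrone and an alkene. Read the left side with me before we go on. You see a six-membered carbon ring that carries a dimethylamino group on the carbon next to C1. C2 bears a carbonyl oxygen and is joined to C1 and to O7, and O7 is joined to C9. C1 and C9 are also linked through C8 and C3, which carry the one carbon-carbon double bond of the reactant. What must happen to reach the right side? C1-C2 breaks and C9-O7 breaks, and C2 leaves with its two oxygens as carbon dioxide. In the ring, C8-C3 drops to a single bond, while C1-C8 and C3-C9 each rise to a double bond, as does O7-C2 in the leaving fragment.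

Now think as the forecaster did, with the structures and nothing else. What would pay for this step? The forecaster reasoned that carbon dioxide is an exceptionally stable small molecule, and that a conjugated diene would form. The forecaster judged that heating would still be needed, and it guessed a barrier from that. What about the two breaking bonds? The forecaster reasoned that the carbon-carbon bond is the weaker and longer of the two, and that the leaving fragment is a stable one. It expected C1-C2 to be stretched more than C9-O7, and it guessed a length for each. And the place of the saddle point on the path? The forecaster concluded that a clearly exothermic step with such a barrier should be neither very early nor very late. It pictured a central transition state, in which both bonds would still be partly intact.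

Now to the calculation. Start with the carbon-carbon bond. The optimised structures show C1-C2 at 1.53 Å at the reactant end of the path, then C1-C2 at 1.78 Å at the transition state. The forecast of 2.25 Å for C1-C2 proved 0.47 Å too long. On the carbon-oxygen side, the path carries C9-O7 at 1.45 Å at the reactant end of the path, then C9-O7 at 2.20 Å at the transition state. The forecast of 2.05 Å for C9-O7 proved 0.15 Å too short, which counts as a hit.

How far has each bond come? Here by bond order is meant the Wiberg bond order in the IAO basis, by charge the IAO charge, at B3LYP-D3(BJ)/def2-SVP. At the saddle point you read a bond order of 0.59 for C1-C2 at the transition state and a bond order of 0.26 for C9-O7. C1-C2 stands at 37% of its change in bond order, and C9-O7 stands at 71% of its change in bond order. On average the two breaking bonds stand at 54% of their change in bond order. Where on the path does that put the saddle point? The blind forecast that the transition state would be central holds: the transition state is central. At the transition state, C9-O7 is further along than C1-C2, and along the path C9-O7 changes before C1-C2. Along the path the bonds change in one stage, with a synchronicity of 0.68 at the transition state.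

What about the ring? There you find a bond order of 1.26 for C1-C8 at the transition state, a bond order of 1.43 for C3-C9 and a bond order of 1.45 for C8-C3. The leaving fragment has a bond order of 1.52 for O7-C2. Look at O7 as well: the calculation has a charge of -0.34 e on O7 at the reactant end of the path, then a charge of -0.44 e on O7 at the transition state.

How high is the climb, then? Unless something else is named, an energy here is an electronic energy at ωB97M-V/def2-TZVP on geometries from B3LYP-D3(BJ)/def2-SVP in the gas phase and a barrier is counted from the minimum at the reactant end of the path. The step as a whole comes to a -5.3 kcal/mol reaction energy between the minima at the two ends of the path, in electronic energy at ωB97M-V/def2-TZVP//B3LYP-D3(BJ)/def2-SVP in the gas phase. What does a continuum medium do? At B3LYP-D3(BJ)/def2-SVP, in electronic energy, a conductor-like polarizable continuum model of acetonitrile in place of the gas phase lowers the barrier, counted from the reactant at its lowest located minimum, by 2.6 kcal/mol. Now the climb itself, level by level. The barrier in electronic energy above the minimum at the reactant end of the path in the gas phase, always with the saddle point and the minima on both sides as optimised at B3LYP-D3(BJ)/def2-SVP, comes to 31.4 kcal/mol at B3LYP-D3(BJ)/def2-SVP, 30.9 kcal/mol at B3LYP-D3(BJ)/6-31G(d), 39.1 kcal/mol at M06-2X/def2-TZVP, 35.2 kcal/mol at PBE0-D3(BJ)/def2-TZVP and 38.6 kcal/mol at ωB97M-V/def2-TZVP. The blind forecast of 33.0 kcal/mol for the barrier in electronic energy above the minimum at the reactant end of the path at ωB97M-V/def2-TZVP//B3LYP-D3(BJ)/def2-SVP in the gas phase proved 5.6 kcal/mol too low.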